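The drawing, `C[N+:1](C)(C)[N-:5][C:9](=[O:6])[c:4]1ccccn1>>C[N:1](C)C.c1cc[c:4]([N:5]=[C:9]=[O:6])nc1`, puts three methyl groups and a formal positive charge on N1. Its neighbour N5 carries the formal negative charge and has two bonds, one to N1 and one to the carbonyl carbon C9. C9 bears the oxygen O6 and is joined to C4, a carbon of a six-membered pyridine ring, and C4 stands right next to the ring nitrogen. As drawn, from left to right, this step is a Curtius-type rearrangement of an N-acyl aminimide, the carbon group passing from the acyl carbon to nitrogen as the tertiary amine leaves.

The left side is one molecule holding two opposite formal charges; the right side is two neutral molecules. Two drawn bonds break and one forms. The N5-N1 bond breaks, and N1 departs with its three methyl groups as trimethylamine. The C4-C9 bond breaks as well, which takes the ring away from the carbonyl carbon. The new C4-N5 bond ties the ring directly to N5. The second product is a pyridyl isocyanate: the C9-N5 bond rises to a double bond, N5 now bears C4 and C9, and C9 has two neighbours, N5 and O6, where the left side gave it three.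

Both barriers start from the reactant at its lowest located minimum; B3LYP-D3(BJ)/def2-SVP is the level of geometries, harmonic frequencies and energies alike; the gas is ideal, 1 atm, 298.15 K; in this class one molecule passes through the saddle point. To reach a free energy of activation the electronic barrier is corrected for zero-point energy, for thermal enthalpy and, through minus the temperature times its change, for entropy. This step shows 32.3 kcal/mol as electronic barrier and 26.9 kcal/mol in free energy, hence a correction of -5.4 kcal/mol. In the 33 steps counted for this class the median correction is -5.8 kcal/mol, four in five from -6.1 kcal/mol to -5.3 kcal/mol; this step's correction lies inside that range. The electronic barrier of a further step, lowered by 5.8 kcal/mol, estimates the barrier in free energy; the margin, 0.5 kcal/mol, was enough for at least four in five counted steps. Here: 26.5 kcal/mol with the median correction, 26.9 kcal/mol by the calculation: 0.4 kcal/mol apart, inside the margin.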